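In the drawing, `CO[C:7]1=[C:1](OC)[C@H:4](c2ccoc2)[C:8]1=O>>CO[C:7](/[C:1](OC)=[CH:4]\c1ccoc1)=[C:8]=O`, C7 and C1 each bear a methoxy group, C4 bears one hydrogen and a furan ring, and C8 bears the carbonyl oxygen. The furan ring is joined to C4 through a carbon that is not next to the furan oxygen.

The step drawn here, read from left to right, is an electrocyclic ring opening of a cyclobutenone to a vinylketene.

The reactant is a four-membered carbon ring, and going around it one meets C7, C1, C4 and C8 in that order. C7 and C1 share the ring's double bond. C4 is the one saturated carbon of the ring and the one stereocentre of the molecule, drawn with a defined configuration. It stands between C1, with its methoxy group, and the carbonyl carbon C8. C8 has C4 on one side and C7 on the other, so the carbonyl group is flanked by the furan-bearing carbon and by a methoxy-bearing alkene carbon.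

One bond breaks: C8-C4, and that opens the ring. Three further carbon-carbon bonds change order in the same step. C7-C1 drops to a single bond, C1-C4 rises to a double bond, and C8-C7 rises to a double bond. The two methoxy groups and the furan ring stay attached to the carbons that held them in the reactant.

The product `CO[C:7](=[C:8]=O)/[C:1](=[CH:4]\c1ccoc1)OC` is an open chain. C8 is now a ketene carbon, bound only to C7 and its oxygen, with a double bond to each. C4 has lost its stereocentre and is an alkene carbon, and the new double bond to C1 is drawn with a defined geometry.

Counted from the minimum at the reactant end of the path; in this class one molecule passes through the saddle point; all at B3LYP-D3(BJ)/def2-SVP in the gas phase, the geometries and harmonic frequencies too. The energy that vibrations keep at absolute zero, the zero-point energy, differs between starting point and saddle point: that difference is added. In electronic energy 25.9 kcal/mol, with zero-point energy 24.4 kcal/mol: this reaction's correction comes to -1.5 kcal/mol. Four in five of 96 counted reactions of the class show a correction from -1.8 kcal/mol to -1.4 kcal/mol, median -1.6 kcal/mol. Among these reactions a correction of -1.6 kcal/mol brought the electronic barrier to the one with zero-point energy, within a margin of 0.2 kcal/mol, in at least four cases in five. For this reaction the median correction gives 24.3 kcal/mol, the computed barrier 24.4 kcal/mol: a gap of 0.1 kcal/mol, inside the margin.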